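`OC[C:2](/[CH:8]=[CH:6]\[CH:9]=[CH2:3])=[CH2:1]>>OC[C:2]1=[CH:8][CH:6]=[CH:9][CH2:3][CH2:1]1`

`N#Cc1cccc([C:2](/[CH:8]=[CH:6]\[CH:9]=[CH2:3])=[CH2:1])c1>>N#Cc1cccc([C:2]2=[CH:8][CH:6]=[CH:9][CH2:3][CH2:1]2)c1`

The two reactions drawn here belong to one class: read from left to right, each is a 6 pi electrocyclic ring closure.

In the hydroxymethyl member and the 3-cyanophenyl member alike, the reactant is an open-chain triene of six carbons, linked in the order C1, C2, C8, C6, C9, C3, with double bonds at C2-C1, C6-C8 and C3-C9. The double bond C6-C8 is drawn cis. In both reactions C3-C1 forms between the two chain ends and closes a ring, and no bond breaks. C3-C9, C6-C8 and C2-C1 each drops to a single bond, and C8-C2 and C9-C6 each rises to a double bond. The one group that differs stands on C2, which is no end of the new bond but the atom next to C1, an end of it. In the hydroxymethyl member this group is a methylene carbon bearing a hydroxyl group; in the 3-cyanophenyl member it is a benzene ring joined to C2 through one ring carbon, with the cyano group meta to that junction. Each product is a cyclohexadiene, a six-membered carbon ring holding two conjugated double bonds, with its member's group attached to one of the doubly bonded ring carbons.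

Every barrier below is an electronic energy in the gas phase; at 1.0 kcal/mol or less a gap counts as too close to call; the zero of both barriers is the reactant at its lowest located minimum; each structure is the one optimised at B3LYP-D3(BJ)/def2-SVP, whatever the level of its energy.

At B3LYP-D3(BJ)/def2-SVP one finds a barrier of 26.0 kcal/mol for the hydroxymethyl member and of 23.9 kcal/mol for the 3-cyanophenyl member; between the two lies a gap of 2.1 kcal/mol, the 3-cyanophenyl member being the lower.

For the hydroxymethyl member the barrier at ωB97M-V/def2-TZVP is 27.8 kcal/mol, for the 3-cyanophenyl member it is 26.8 kcal/mol: the two lie 1.0 kcal/mol apart, too close to call.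

The change from B3LYP-D3(BJ)/def2-SVP to ωB97M-V/def2-TZVP moves the hydroxymethyl member's barrier by +1.8 kcal/mol and the 3-cyanophenyl member's by +2.9 kcal/mol; the 3-cyanophenyl member's barrier less the hydroxymethyl member's makes a gap of -2.1 kcal/mol before the change and of -1.0 kcal/mol after, a move of 1.1 kcal/mol.

With 108 pairs of 88 reactions of this class counted, by size, the median move is 2.4 kcal/mol for a barrier and 0.7 kcal/mol for a gap, and eight gaps of ten move by 1.4 kcal/mol or less; among the 74 pairs with a called gap at B3LYP-D3(BJ)/def2-SVP the order is the same at ωB97M-V/def2-TZVP for 47, the other way round for none and too close to call for 27; the count takes in this pair too.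

With a further pair of the class in view, take the gap at B3LYP-D3(BJ)/def2-SVP as the estimate of the gap at ωB97M-V/def2-TZVP, usually to within 1.4 kcal/mol; the barriers themselves move at least twice as far: 2.4 kcal/mol in the median against 0.7 kcal/mol; none of these numbers says how accurate either level is.

For this pair the gap's move is 1.1 kcal/mol: within the 1.4 kcal/mol that covers eight cases of ten; the pair's order, called at B3LYP-D3(BJ)/def2-SVP, comes too close to call at ωB97M-V/def2-TZVP.

How often such an estimate holds was counted on some computed cases of the class; for further cases it may hold less often.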